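What does this step do to its atoms, and where does its barrier stand among steps of its kind?

Start with the groups that sit on the reacting atoms as drawn in `C/[C:1](C[NH:3][CH:5]=O)=[CH:6]\O>>C[C:1]1([CH:5]=O)C[NH:3][CH:6]1O`. Sorted by what happens to the bonds, this step stands with steps that start from one molecule, from two public data sets, recomputed alike, in which likewise a carbon-carbon bond forms, a carbon-nitrogen bond forms, a carbon-nitrogen bond breaks and a carbon-carbon double bond becomes a single bond. The sorting looks at the changing bonds and at which of them share an atom, at nothing beyond in the molecule; the members hold up to 10 non-hydrogen atoms.

The reactant is one open chain, an enol. C1 and C6 are the two ends of its carbon-carbon double bond. C6 bears the hydroxyl group and one hydrogen, and C1 bears a methyl group and a methylene group. That methylene group links C1 to N3. N3 bears one hydrogen and the formyl carbon C5, which gives the chain its formamide unit.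

In the step, N3-C5 breaks, so the formyl carbon parts from the nitrogen. C1-C5 forms and hands that formyl group to C1. N3-C6 forms and joins the nitrogen to the carbon that bears the hydroxyl group. C1-C6 drops to a single bond. The reacting atoms C1, C5, N3 and C6 form a ring of four atoms at the saddle point. The product is a new four-membered ring of C1, the methylene carbon, N3 and C6, and C1 now carries the methyl and the formyl group.

Barriers from the minimum at the reactant end of the path, in electronic energy, in the gas phase, on geometries optimised at B3LYP-D3(BJ)/def2-SVP. At B3LYP/def2-SVP this step's barrier is 81.7 kcal/mol, at B3LYP-D3(BJ)/def2-SVP 80.5 kcal/mol: a move by -1.2 kcal/mol. For that change the class's median is -0.7 kcal/mol over 182 steps computed alike; eight of ten lie between -1.8 kcal/mol and +0.2 kcal/mol; this step lies inside that span. Here the allowance outweighs the class's median move, -0.7 kcal/mol; the barrier at B3LYP-D3(BJ)/def2-SVP of a next step computed alike is estimated by its barrier at B3LYP/def2-SVP with the class's median added, give or take 1.1 kcal/mol: eight of ten or more of the counted steps lay inside. For this step the sum of 81.7 kcal/mol and the median is 81.0 kcal/mol; the barrier at B3LYP-D3(BJ)/def2-SVP is 80.5 kcal/mol, 0.5 kcal/mol away, within the allowance; without the median the distance is 1.2 kcal/mol. The 182 steps counted include this step.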